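`C[C:3]#[N+:4][N-:9]c1ccccc1.N#CC[CH:8]=[CH2:5]`

Two bonds have to be made, C3-C8 and N9-C5, and no bond is drawn as breaking outright. Two others lose order as drawn: C3-N4 drops to a double bond, and C8-C5 drops to a single bond. Here is the reaction as drawn: `C[C:3]#[N+:4][N-:9]c1ccccc1.N#CC[CH:8]=[CH2:5]>>C[C:3]1=[N:4][N:9](c2ccccc2)[CH2:5][C@H:8]1CC#N`. As drawn, from left to right, this step is a 1,3-dipolar cycloaddition of a nitrile imine to an alkene.

Take nothing on trust, and check the partners atom by atom. On the left, in `C[C:3]#[N+:4][N-:9]c1ccccc1`, C3 carries a methyl group and is triply bonded to N4, which has a formal plus charge. N4 is joined to N9, which has a formal minus charge and carries the phenyl ring. On the right, in `N#CC[CH:8]=[CH2:5]`, C8 and C5 are the two alkene carbons: C5 is the bare methylene end, and C8 carries a methylene linked to the cyano group. The atoms C3, N4 and N9 form a chain. C3, at one end of it, bonds to C8, and N9, at the other end, bonds to C5. The product `CC1=NN(c2ccccc2)C[C@H]1CC#N` holds a five-membered ring, with the phenyl ring on a ring nitrogen and the cyano group outside the ring, and it has no formal charges.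

The drawing is silent on heights and places along the way, and a sceptic wants the terms defined. The energies rest on one convention: the setting, unless another is named: electronic energy, B3LYP-D3(BJ)/def2-SVP, the gas phase, with a barrier measured from the complex of the two partners. Bond orders need a definition as well: the bond orders are of Wiberg's kind, in the IAO basis. The path has a single stage.

Where does the transition state lie? The transition state comes at 35% of the stretch of the path in which the bonds change. And what separates C3 from C8, and N9 from C5, at that point? At 35% of the stretch of the path in which the bonds change, the electronic energy at B3LYP-D3(BJ)/def2-SVP in the gas phase is 13.6 kcal/mol above the complex of the two partners, with C3-C8 at 2.32 Å (bond order 0.24), N9-C5 at 2.40 Å (0.21). How far have the two forming bonds come there in bond order? At the transition state the two forming bonds stand, on average, at 23% of their change in bond order; under 40% counts as early and over 60% as late, so it is early; the per cent of the stretch measures something else, the place on the way.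

How high is that barrier, and what does a second level make of it? The computed climb is a barrier of 13.6 kcal/mol in electronic energy above the complex of the two partners at B3LYP-D3(BJ)/def2-SVP in the gas phase. Right beside it stands a barrier of 15.9 kcal/mol in electronic energy above the complex of the two partners at ωB97M-V/def2-TZVP//B3LYP-D3(BJ)/def2-SVP in the gas phase.

Now back to C3-C8 and N9-C5: where do they stand at the other side of the stretch? At 99% of the stretch of the path in which the bonds change, the electronic energy at B3LYP-D3(BJ)/def2-SVP in the gas phase is 36.2 kcal/mol below the complex of the two partners, with C3-C8 at 1.56 Å (bond order 0.96), N9-C5 at 1.66 Å (0.89). At 99% of that stretch the path is not yet at its end: the energy there lies 15.4 kcal/mol above the minimum at the product end of the path. The step as a whole carries a -51.6 kcal/mol reaction energy in electronic energy between the minima at the two ends of the path at B3LYP-D3(BJ)/def2-SVP in the gas phase.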